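`C[C:9](/[CH:3]=[C:5](/c1ccc(Cl)cc1)[CH:6]=[CH2:8])=[C:4]=O`

Which bonds have to be made and broken among C4, C8, C9, C3, C5 and C6 in `C[C:9](/[CH:3]=[C:5](/c1ccc(Cl)cc1)[CH:6]=[CH2:8])=[C:4]=O>>C[C:9]1=[CH:3][C:5](c2ccc(Cl)cc2)=[CH:6][CH2:8][C:4]1=O`, and what does each of these atoms carry?

As drawn, from left to right, this step is a six-electron ring closure of a dienylketene to a cyclohexa-2,4-dienone.

The reactant `[CH2:8]=[CH:6]/[C:5](=[CH:3]\[C:9](C)=[C:4]=O)c1ccc(Cl)cc1` is one open chain of six carbons, running C8, C6, C5, C3, C9, C4, with the oxygen on C4. The ketene unit is made up of the oxygen, C4 and C9: C4 has a double bond to the oxygen and a double bond to C9, and it bears no hydrogen. C9 bears a methyl group and is joined to C3 by a single bond. C3 bears one hydrogen and has a double bond to C5. C5 bears the para-chlorophenyl group and is joined to C6 by a single bond. C6 bears one hydrogen and has a double bond to C8, and C8 is a methylene end with two hydrogens.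

C4 and C8 are the two carbon ends of the chain, and they are the atoms that must join. C4-C8 is the one new bond, and it closes the ring. The five other bonds stay in place and change their order. C4-C9 drops to a single bond. C9-C3 rises to a double bond. C3-C5 drops to a single bond. C5-C6 rises to a double bond. C6-C8 drops to a single bond. Every hydrogen stays on its carbon, the methyl group stays on C9, the oxygen stays on C4, and the para-chlorophenyl group stays on C5.

The product `C[C:9]1=[CH:3][C:5](c2ccc(Cl)cc2)=[CH:6][CH2:8][C:4]1=O` has a new six-membered ring of carbon atoms, in which C4 is a ketone carbon between C9 and C8, and C8 is a ring methylene.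

In this class one molecule passes through the saddle point; level, geometries and harmonic frequencies: B3LYP-D3(BJ)/def2-SVP; an ideal gas, 298.15 K, 1 atm; barriers count from the minimum at the reactant end of the path. The Gibbs free energy of activation is the electronic barrier plus the changes in zero-point energy and thermal enthalpy, plus the entropy term, which is minus the temperature times the change in entropy. A correction of +0.6 kcal/mol leads from 6.4 kcal/mol in electronic energy to 7.0 kcal/mol in free energy. The entropy term alone comes to +1.6 kcal/mol: a single molecule keeps its translation and nearly all its rotation on the way to the saddle point. 53 reactions of the class are counted: their median correction is +1.0 kcal/mol, and four of five run from +0.6 kcal/mol to +1.2 kcal/mol; here it lies at the lower end of that range. What to try on a further reaction of the class: add 1.0 kcal/mol, allow a margin of 0.4 kcal/mol; at least four cases in five stayed inside that. Here: 6.4 kcal/mol plus 1.0 kcal/mol makes 7.4 kcal/mol, against 7.0 kcal/mol computed: 0.4 kcal/mol apart, inside the margin.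

How often such an estimate holds was counted on some computed cases of the class; for further cases it may hold less often.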